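The bonds to be made and broken go by the atom labels of this drawing: `C=C[C:7]#[N+:4][O-:1].FC(F)(F)/[N:8]=[CH:5]/c1ccccc1>>C=C[C:7]1=[N:4][O:1][C@H:5](c2ccccc2)[N:8]1C(F)(F)F`. The step drawn here, read from left to right, is a 1,3-dipolar cycloaddition of a nitrile oxide to an imine. C7-N8 and O1-C5 are the two bonds to make: C7-N8 joins the carbon end of the nitrile oxide to the imine nitrogen, and O1-C5 joins its oxygen end to the imine carbon. The drawing shows no bond breaking outright. C7-N4 is a triple bond on the left of the arrow and a double bond on the right, and N8-C5 drops to a single bond.

The nitrile oxide `C=C[C:7]#[N+:4][O-:1]` is a chain of C7, N4 and O1, with a formal positive charge on N4 and a formal negative charge on O1. C7 carries a vinyl group as its one substituent. The imine `FC(F)(F)/[N:8]=[CH:5]/c1ccccc1` has the trifluoromethyl group on N8, while C5 carries a phenyl group and one hydrogen.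

The product `C=C[C:7]1=[N:4][O:1][C@H:5](c2ccccc2)[N:8]1C(F)(F)F` is a five-membered ring of C7, N4, O1, C5 and N8, and it has no formal charges. In that ring C5 is a stereocentre, bearing O1, N8, the phenyl group and the hydrogen, and the drawing gives one enantiomer.

Barriers are told in electronic energy, at B3LYP-D3(BJ)/def2-SVP; the geometries are those optimised in the gas phase, and a solvent model enters by single-point energies on them; a barrier is counted from the separated molecules. This step's barrier is 7.2 kcal/mol in the gas phase and 8.6 kcal/mol in a conductor-like polarizable continuum model of toluene; that makes a shift of +1.4 kcal/mol. In the class as counted, 73 steps, the shift of the barrier has +1.1 kcal/mol as its median and +0.4 kcal/mol to +1.7 kcal/mol as the span of eight in ten; this step, itself counted, lies within that span. With a further step of the class in view, the class's rule gives that step's barrier in the conductor-like model of toluene as the one in the gas phase plus 1.1 kcal/mol, the margin being 0.7 kcal/mol, the farthest that the span runs from its median; the margin takes up the spread of the shift: how near a continuum model comes to a real solvent is another matter; the margin of this class is larger than half of its median shift (0.7 kcal/mol against 1.1 kcal/mol): in eight of ten counted steps the barrier shifts the same way, by +0.4 kcal/mol at one end and +1.7 kcal/mol at the other. With this step's own numbers the rule reads 7.2 kcal/mol plus 1.1 kcal/mol, or 8.3 kcal/mol, while the conductor-like model of toluene gives 8.6 kcal/mol, a distance of 0.3 kcal/mol, inside the margin; had nothing been added, 1.4 kcal/mol would lie between the two.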